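The bonds to be made and broken, by their atom labels, start from this drawing: `C/[N:8]=[N+:9](\C)[N-:1]C(=O)C(F)(F)F.c1csc([C:2]#[CH:6])c1>>C[N:8]1[N:9](C)[N:1](C(=O)C(F)(F)F)[CH:6]=[C:2]1c1cccs1`. The step drawn here, read from left to right, is a 1,3-dipolar cycloaddition of an azimine to an alkyne.

Two bonds have to be made: N8-C2 and N1-C6. Nothing is cut outright. The two bonds that give up order as drawn are N8-N9, which drops to a single bond, and C2-C6, which drops to a double bond. The link between N9 and N1 is drawn as a single bond on both sides of the arrow.

Take the azimine first. It is an open chain of three nitrogens, N8, N9 and N1. N8 carries a methyl group and is double-bonded to N9. N9, the middle nitrogen, carries the second methyl group and the formal plus charge. N1, at the other end, carries the formal minus charge and a trifluoroacetyl group, which is a carbonyl carbon with a trifluoromethyl group on it.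

The alkyne is a terminal one. C6 is the end carbon and carries one hydrogen. C2 is the inner carbon and is bonded to a thiophene ring, at the ring carbon next to sulfur. The drawing fixes which way round the two partners meet: N8, the end with the methyl group, bonds to C2, the carbon with the thiophene ring, and N1, the end with the trifluoroacetyl group, bonds to C6, the carbon with the hydrogen.

What is new in the product is a five-membered ring of N8, N9, N1, C6 and C2, with its one double bond between the two carbons. The formal charges are gone, and all three nitrogens are neutral as drawn.

Gas phase, electronic energies, barriers from the separated molecules; the geometries come from B3LYP-D3(BJ)/def2-SVP. This step's barrier reads 5.3 kcal/mol at B3LYP-D3(BJ)/def2-SVP and 12.1 kcal/mol at ωB97M-V/def2-TZVP, a move by +6.8 kcal/mol. Of its class 255 steps are computed alike: for them that move has a median of +6.0 kcal/mol, and eight of ten lie between +3.8 kcal/mol and +7.3 kcal/mol: this step lies inside that span. In eight of ten or more of these steps the class's median, added to the barrier at B3LYP-D3(BJ)/def2-SVP, gave the barrier at ωB97M-V/def2-TZVP to within 2.2 kcal/mol: on a next step of the class computed alike allow for that much. Tried on this step: 11.3 kcal/mol expected, 12.1 kcal/mol found at ωB97M-V/def2-TZVP: off by 0.8 kcal/mol, inside the allowance.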